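`Clc1ccc([C:6]#[N+:1][S-:3])cc1.O=C[CH:9]=[CH2:5]`

Which bonds among C6, N1, S3, C5 and C9 have to be made and broken in `Clc1ccc([C:6]#[N+:1][S-:3])cc1.O=C[CH:9]=[CH2:5]>>O=C[C@H:9]1[S:3][N:1]=[C:6](c2ccc(Cl)cc2)[CH2:5]1`?

The step drawn here, read from left to right, is a 1,3-dipolar cycloaddition of a nitrile sulfide to an alkene.

Two bonds form, C6-C5 and S3-C9. Nothing is severed outright: the other two changes are changes of bond order. C5-C9 drops to a single bond. C6-N1, drawn triple on the left, is drawn double on the right.

What does the nitrile sulfide bring to these bonds? The molecule is `[S-:3][N+:1]#[C:6]c1ccc(Cl)cc1`. C6 is triply bonded to N1, and N1 is singly bonded to S3. N1 carries a formal positive charge and S3 a formal negative charge. C6 bears a para-chlorophenyl group, with the chlorine opposite the point of attachment on the benzene ring.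

What does the alkene bring? The molecule is acrolein, `[CH2:5]=[CH:9]C=O`. C5 is its terminal methylene carbon, with two hydrogens. C9 is the inner alkene carbon, with one hydrogen and the formyl group. The carbon-oxygen double bond of that formyl group is drawn unchanged on both sides.

Which end meets which? The methylene end, C5, joins C6, the carbon with the aryl group. C9, the carbon with the formyl group, joins S3.

What is new in the product? The molecule `O=C[C@@H:9]1[CH2:5][C:6](c2ccc(Cl)cc2)=[N:1][S:3]1` holds a five-membered ring, with sulfur and nitrogen adjacent in it, and it carries no formal charges. C6 now bears the methylene carbon beside its aryl group. C9 now bears sulfur and is a stereocentre, drawn as one configuration.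

Geometries from B3LYP-D3(BJ)/def2-SVP; on them electronic energies in the gas phase, barriers from the complex of the two partners. Counted from the separated molecules this step's barrier at B3LYP/def2-SVP is 8.7 kcal/mol: the two first bind to a complex 3.0 kcal/mol below them, and it is from that complex that the climb to the saddle point starts; so the barriers here count from it. The depth of the complex is no sharp number here: in a double-zeta basis close partners borrow each other's basis functions, and that lowers both the complex and the transition state by a few kcal/mol against the separated molecules.

This step's barrier is 11.7 kcal/mol at B3LYP/def2-SVP and 10.2 kcal/mol at B3LYP-D3(BJ)/def2-SVP: it moves by -1.5 kcal/mol. Over 667 steps of the class, computed alike, that change has a median of -2.7 kcal/mol; its middle eight tenths run from -3.8 kcal/mol to -1.2 kcal/mol: this step lies inside that span. A next step of this class computed alike: its barrier at B3LYP/def2-SVP plus the class's median, give or take 1.5 kcal/mol, is what to expect at B3LYP-D3(BJ)/def2-SVP: it held in eight of ten or more of these steps. This step's own sum, 9.0 kcal/mol, misses its barrier at B3LYP-D3(BJ)/def2-SVP by 1.2 kcal/mol: within the allowance; taken as it is, the barrier at B3LYP/def2-SVP misses that at B3LYP-D3(BJ)/def2-SVP by 1.5 kcal/mol; this step is one of the 667 steps counted.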